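Let us start with what the forecaster could see, and what not. It had the two drawn structures, `C#CN(N)C(C)=O` and `CC(=O)C=C=NN`, the list of bonds that change, the method and the medium. It had no energy, no length and no bond order from any calculation.

We put the labelled reaction on the board: `C[C:2](=O)[N:5](N)[C:4]#[CH:9]>>C[C:2](=O)[CH:9]=[C:4]=[N:5]N`. The acetyl group sits on N5, and N5 also carries an amino group and the ethynyl unit made of C4 and C9. In the product the acetyl carbon C2 is bonded to C9. So N5-C2 breaks and C2-C9 forms. As drawn, N5-C4 rises to a double bond, and the triple bond C4-C9 drops to a double bond. The four reacting atoms C2, N5, C4 and C9 form a ring of four atoms at the transition state.

Now the reasoning from the structures alone. The forecaster reasoned that the carbonyl carbon could use its in-plane pi system during the shift. It reasoned that the lone pair on N5 would feed into C4 as N5 lets go of C2. The forecaster concluded that the migration would escape the full penalty of a plain four-electron shift, so it expected a barrier that could still be reached. The forecaster thought that the amino group on N5 would help the nitrogen release the acyl group and would bring the barrier down somewhat. For the geometry, the forecaster pictured the carbonyl carbon bridging both ends of a tight ring. The breaking bond should then be stretched only moderately from its amide value, while the forming bond should still be long. The forecaster judged that breaking and forming would be similarly advanced and that the energy released would be moderate, so it expected a central transition state.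

We turn to the optimised structures, geometry first. The breaking bond starts with N5-C2 measuring 1.41 Å at the reactant end of the path, and the saddle point has N5-C2 measuring 2.06 Å at the transition state. On this distance, the forecast of 1.78 Å for N5-C2 is 0.28 Å shorter than the calculated value. The other side of the ring is the new carbon-carbon contact, and there we find C2-C9 measuring 2.22 Å. The forecast of 2.05 Å for C2-C9 is 0.17 Å shorter than the calculated value. For reference, the finished bond shows C2-C9 measuring 1.48 Å at the product end of the path.

Next we ask how far each bond has come. A word on definitions: the bond orders are of Wiberg's kind, in the IAO basis and the charges are IAO charges, at B3LYP-D3(BJ)/def2-SVP. The calculation finds a bond order of 0.28 for N5-C2 at the transition state and a bond order of 0.26 for C2-C9. In terms of progress, N5-C2 has made 76% of its change in bond order, whereas C2-C9 has made 21% of its change in bond order. Within the ring, at the transition state, C2-C9 is less advanced than N5-C2. Breaking thus runs further ahead of forming than the forecaster expected when it judged that the two would be similarly advanced. Averaging is the remaining step: on average the two forming and breaking bonds stand at 49% of their change in bond order at the transition state. Concerning the position along the path, the blind forecast that the transition state would be central holds: this is a central transition state.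

We also want the charges on the migrating carbon and on the two atoms it moves between. C2 carries a charge of 0.42 e on C2 at the reactant end of the path and a charge of 0.47 e on C2 at the transition state. N5 has a charge of -0.08 e on N5 at the reactant end of the path and a charge of -0.24 e on N5 at the transition state. For C9 we read a charge of -0.25 e on C9 at the reactant end of the path and a charge of -0.38 e on C9 at the transition state.

Finally the energies, and here we fix our convention: unless something else is named, an energy here is an electronic energy at M06-2X/def2-TZVP on geometries from B3LYP-D3(BJ)/def2-SVP in the gas phase, and a barrier is counted from the minimum at the reactant end of the path. Between the two ends the computation yields a -13.6 kcal/mol reaction energy in electronic energy between the minima at the two ends of the path at M06-2X/def2-TZVP//B3LYP-D3(BJ)/def2-SVP in the gas phase. What is the height of the climb? Two other functionals come in as a check. One returns a barrier in electronic energy above the minimum at the reactant end of the path at B3LYP-D3(BJ)/def2-SVP in the gas phase that comes to 58.6 kcal/mol. The second returns a barrier in electronic energy above the minimum at the reactant end of the path at ωB97M-V/def2-TZVP//B3LYP-D3(BJ)/def2-SVP in the gas phase that comes to 59.5 kcal/mol. Our reference method arrives at a barrier in electronic energy above the minimum at the reactant end of the path at M06-2X/def2-TZVP//B3LYP-D3(BJ)/def2-SVP in the gas phase that comes to 59.7 kcal/mol. Set against that number, the blind forecast of 31.0 kcal/mol for the barrier in electronic energy above the minimum at the reactant end of the path at M06-2X/def2-TZVP//B3LYP-D3(BJ)/def2-SVP in the gas phase lies 28.7 kcal/mol under the calculated value.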